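In `C[SiH:8](C)[O:4]/[C:9](C(F)(F)F)=[CH:7]\[C:5](C(F)F)=[O:3]>>C[SiH:8](C)[O:3]/[C:5](C(F)F)=[CH:7]\[C:9](C(F)(F)F)=[O:4]`, the bond to be made is O3-Si8 and the bond to be broken is O4-Si8. As drawn, from left to right, this step is a 1,5-shift of a silyl group between the two oxygens of a silyl enol ether of a 1,3-dicarbonyl compound. The silicon atom Si8 carries two methyl groups and one hydrogen, and all three remain on it from reactant to product. In the reactant, Si8 is attached to O4, the oxygen on C9. C9 bears a trifluoromethyl group and is joined by a double bond to C7, a carbon with one hydrogen. C7 is joined by a single bond to C5, which bears a difluoromethyl group and is the carbon of the ketone, with O3 as its carbonyl oxygen. The three carbons C5, C7 and C9 thus span the two oxygens, and as drawn O4 and C5 stand cis across the C7-C9 double bond. The two ends of this chain carry different fluorinated groups: three fluorines on the carbon attached to C9, two on the carbon attached to C5. Beyond the two bonds at silicon, four bonds of the chain change in the same step: O3-C5 drops to a single bond, C5-C7 rises to a double bond, C7-C9 drops to a single bond and C9-O4 rises to a double bond. New in the product are the silicon on O3, the C5-C7 double bond beside the difluoromethyl group, and a ketone at C9-O4 beside the trifluoromethyl group. On geometries from B3LYP-D3(BJ)/def2-SVP throughout: electronic energies in the gas phase, with barriers from the reactant at its lowest located minimum. 11.0 kcal/mol at B3LYP-D3(BJ)/def2-SVP, 12.3 kcal/mol at B3LYP-D3(BJ)/def2-TZVP: this step's barrier moves by +1.3 kcal/mol between the two. That move has a median of +0.7 kcal/mol in its class (96 steps computed alike) and runs from +0.2 kcal/mol to +1.4 kcal/mol in eight of ten: this step lies inside that span. A next step of this class computed alike: its barrier at B3LYP-D3(BJ)/def2-SVP plus the class's median, give or take 0.7 kcal/mol, is what to expect at B3LYP-D3(BJ)/def2-TZVP: it held in eight of ten or more of these steps. On this step itself 11.0 kcal/mol with the median added gives 11.7 kcal/mol, 0.6 kcal/mol from the 12.3 kcal/mol at B3LYP-D3(BJ)/def2-TZVP: within that allowance; with nothing added the two barriers lie 1.3 kcal/mol apart; this step is itself among the 96 steps counted.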